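`CC(=O)[C@H:9]([O:8][C:3](C)=[O:5])[CH2:1]c1ccccc1`

Notes for later, starting from the drawing. C9 holds one hydrogen, a ketone group (a carbonyl carbon with a methyl group on it), the ester oxygen O8, and C1. C1 is the neighbouring methylene carbon: it carries the phenyl ring and two hydrogens, and H1 is one of those two. From O8 the chain goes on to C3, which bears a methyl group and the carbonyl oxygen O5. As drawn, C9 is a stereocentre.

The step as drawn: `CC(=O)[C@H:9]([O:8][C:3](C)=[O:5])[CH2:1]c1ccccc1>>C[C:3]([OH:5])=[O:8].CC(=O)/[CH:9]=[CH:1]\c1ccccc1`

As drawn, from left to right, this step is an ester pyrolysis (syn elimination of an acid from a carboxylic or carbonic ester).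

Now read the changes off the two sides. O5 picks up H1, so H1-O5 forms and H1-C1 breaks. C9-O8 breaks as well, which takes the ester oxygen off the carbon chain and leaves it on C3 as part of the acid. C1-C9 rises to a double bond, O8-C3 gains double-bond character, and C3-O5 drops to a single bond. On the right stand the acid, with the former H1 on O5, and an alkene between C9 and C1 that keeps the ketone group on C9 and the phenyl ring on C1. In the transition state the reacting atoms H1, O5, C3, O8, C9 and C1 form a ring of six atoms.

Conventions for everything below: unless something else is named, an energy here is an electronic energy at B3LYP-D3(BJ)/def2-SVP in the gas phase, and a barrier is counted from the minimum at the reactant end of the path. Also, the bond orders are of Wiberg's kind, in the IAO basis.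

Watch H1 between C1 and O5, and O8 on C9. In the calculation, at 25% of the stretch of the path in which the bonds change the electronic energy at B3LYP-D3(BJ)/def2-SVP in the gas phase is 29.2 kcal/mol above the minimum at the reactant end of the path, with H1-O5 at 1.59 Å (bond order 0.11), H1-C1 at 1.11 Å (0.76), C9-O8 at 1.72 Å (0.76).

Where does the transition state lie? The transition state lies at 44% of the stretch of the path in which the bonds change. How high does it stand? The computed saddle point carries a 43.0 kcal/mol barrier in electronic energy above the minimum at the reactant end of the path at B3LYP-D3(BJ)/def2-SVP in the gas phase, next to a 47.4 kcal/mol barrier in electronic energy above the minimum at the reactant end of the path at ωB97M-V/def2-TZVP//B3LYP-D3(BJ)/def2-SVP in the gas phase. How far have the bond changes come at that saddle point? Judged by how far the bond changes have come at the transition state, 54% on average (under 40% early, over 60% late), the transition state is central; the per cent of the stretch says where it lies on the way, which is another measure.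

Do H1-O5 and C9-O8 change together or one after the other? Along the path H1-O5 and C9-O8 change together. The path runs in one stage.

Then back to H1 and O8. In the calculation, at 97% of the stretch of the path in which the bonds change the electronic energy at B3LYP-D3(BJ)/def2-SVP in the gas phase is 21.5 kcal/mol above the minimum at the reactant end of the path, with H1-O5 at 0.98 Å (bond order 0.78), H1-C1 at 1.96 Å (0.05), C9-O8 at 2.28 Å (0.06).

The point at 97% of that stretch is not the path's end: its energy stands 15.8 kcal/mol above the minimum at the product end of the path. The calculation finds a reaction energy in electronic energy between the minima at the two ends of the path at B3LYP-D3(BJ)/def2-SVP in the gas phase that comes to 5.7 kcal/mol.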